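Which bonds have to be made and broken in `CO[Si](OC)(OC)[C:5](=[CH2:7])/[CH:1]=[CH:8]\[CH3:4]>>CO[Si](OC)(OC)/[C:5]([CH3:7])=[CH:1]/[CH:8]=[CH2:4]`, and how far does the computed barrier of this step depend on the kind of calculation?

One bond has to form and one has to break: H4-C7 forms and H4-C4 breaks. The step drawn here, read from left to right, is a [1,5]-sigmatropic hydrogen shift.

Let us read the reactant, a neutral open-chain diene, along its carbon chain. C7 is a terminal methylene carbon, joined by a double bond to C5. C5 carries the one substituent of the molecule, a trimethoxysilyl group bonded through silicon, and has a single bond to C1. C1 bears one hydrogen and is joined by a double bond to C8, which also bears one hydrogen. C8 is bonded to C4, a methyl carbon, and H4 is one of the three hydrogens of that methyl group. The double bond between C1 and C8 is drawn cis, with C5 and C4 on the same side of it. The chain C4, C8, C1, C5, C7 holds five carbons, and H4 leaves C4 and arrives at C7, the other end of that chain.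

The carbon skeleton changes its bond pattern in the same step. C5-C7 drops to a single bond, and C1-C5 rises to a double bond. C8-C1 drops to a single bond, and C4-C8 rises to a double bond. The bonds at silicon stay as drawn.

The product is again an open-chain diene, now with a terminal methylene at C4 and a new methyl group, C7, on C5, which keeps the silyl group. Its new double bond between C1 and C5 is drawn with silicon and C8 on opposite sides.

Electronic energies in the gas phase, barriers from the reactant at its lowest located minimum; both levels on geometries from B3LYP-D3(BJ)/def2-SVP. 31.7 kcal/mol at B3LYP-D3(BJ)/def2-SVP, 36.0 kcal/mol at ωB97M-V/def2-TZVP: this step's barrier moves by +4.3 kcal/mol between the two. The 502 steps of its class computed alike show +3.3 kcal/mol in the median for that change, eight of ten between +0.8 kcal/mol and +4.5 kcal/mol: this step lies inside that span. The barrier at B3LYP-D3(BJ)/def2-SVP with the class's median added came within 2.5 kcal/mol of the barrier at ωB97M-V/def2-TZVP in eight of ten or more of these steps: allow for as much on a next step of the class. Tried on this step: 35.0 kcal/mol expected, 36.0 kcal/mol found at ωB97M-V/def2-TZVP: off by 1.0 kcal/mol, inside the allowance.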